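Look at what you are given: `c1(=O)c(coc(c1)/[CH:6]=[CH:1]/C(OC(C)C)=O)O.[cH:4]1[cH:2][cH:8][cH:7]o1>>[CH:8]1[C@H:7]2[C@@H:6]([C@H:1]([C@H:4](O2)[CH:2]=1)C(=O)OC(C)C)c1cc(c(co1)O)=O`. On the alkene, C1 carries the ester group and C6 carries a ring. That ring has six members, with one ring oxygen, a ketone and a hydroxyl group. The furan offers C7 and C4, the two carbons next to its oxygen, and C8 and C2 sit between them. Which bonds have to change? C6-C7 forms and C1-C4 forms. C1-C6, C7-C8 and C2-C4 each drop to a single bond, and C8-C2 rises to a double bond. In kind, the step is a Diels-Alder reaction.

What would you expect from these structures? The forecaster had the drawings, the bonds that change, the method and what was asked, but no number. The forecaster argued that furan should be a poor diene because the reaction would cost it its aromatic stabilisation. Against this, the forecaster reasoned that an acceptor at each end of the alkene should lower its empty orbital. The forecaster judged the two acceptors to be unequal. It reasoned that bonding at C1 would put negative charge on C6, where the ring could spread it into its ketone. Bonding at C6 would instead place the charge on C1, next to an ester group weakened by donation from its alkoxy oxygen. The forecaster concluded that C1 should be the more electrophilic end, with C1-C4 the more advanced bond and C6-C7 the less advanced one. The forecaster expected the two acceptors to offset each other in part. The origin of energies and geometries is the neural network potential OrbMol v2. The potential was built to copy ωB97M-V/def2-TZVPD. Energies and geometries both include a correction from a small network taught on similar steps at the potential's target DFT level.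

So how long are the new bonds at the saddle point? The computed structure shows C6-C7 at 2.13 Å and C1-C4 at 2.08 Å at the saddle. Take C6-C7: the forecast of 2.32 Å for C6-C7 is 0.19 Å longer than the calculated value. The guess of 2.08 Å for C1-C4 is exactly the calculated value.

Now you can ask about the bond orders. Wiberg bond orders and charges are those of GFN2-xTB. The new bonds stand at a bond order of 0.35 for C6-C7 in the transition structure and a bond order of 0.38 for C1-C4. The alkene bond stands at a bond order of 1.39 for C1-C6. The furan bonds show a bond order of 1.30 for C7-C8, a bond order of 1.28 for C2-C4 and a bond order of 1.56 for C8-C2.

How high is the climb? Gas-phase electronic energy is meant, measured from the partners' complex. The calculation returns an activation barrier of 24.2 kcal/mol. The blind guess of 22.0 kcal/mol for the barrier lies 2.2 kcal/mol under the calculated value. The start is one located arrangement of the partners, in one conformer, which need not be the lowest.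

And where does the step finish? The product side comes out with an energy change of -5.4 kcal/mol, from the first minimum to the last.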